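`CC[O:8][C:4]1(CC(C)C)[N:9]=[N:3]1>>CC[O:8][C:4]CC(C)C.[N:9]#[N:3]`

`CC[O:8][C:4]1(CCOC)[N:9]=[N:3]1>>CC[O:8][C:4]CCOC.[N:9]#[N:3]`

One class holds both reactions shown: taken from left to right as drawn, either one is a loss of dinitrogen from a diazirine to a carbene.

The isopropyl member and the methoxymethyl member both have one molecule on the left-hand side, a three-membered diazirine ring whose single ring carbon carries an ethoxy group and a methylene group, and both have two separate molecules on the right-hand side. In each, C4 is the ring carbon, O8 is the ethoxy oxygen bonded to it, and N3 and N9 are the ring nitrogens, joined to each other by a double bond. Two bonds break, C4-N9 and C4-N3, and no ring remains on the right-hand side. No new bond joins atoms that stand apart on the left-hand side. N9 and N3 make up dinitrogen, in which N9-N3 is drawn as a triple bond. The other molecule is the carbene, in which C4 has two neighbours: O8 and the methylene carbon. The one group that is changed stands on that methylene carbon: an isopropyl group in the isopropyl member, a methoxymethyl group in the methoxymethyl member. On both sides of each reaction this group sits one carbon away from C4, the carbon whose bonds change.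

A difference of 1.0 kcal/mol or less is too close to call; above that, the lower reaction energy is the more negative or less positive one; for both members the reaction energy is taken between the separate, relaxed molecules of the two sides, right-hand side less left-hand side; gas phase and electronic energy are common to the four reaction energies; structures are not part of the comparison: reactants and products are those optimised at B3LYP-D3(BJ)/def2-SVP for both levels.

At B3LYP-D3(BJ)/def2-SVP, 4.0 kcal/mol is computed as the reaction energy of the isopropyl member, 4.7 kcal/mol as that of the methoxymethyl member, 0.7 kcal/mol from each other: no lower member is named.

The isopropyl member's reaction energy at ωB97M-V/def2-TZVP amounts to -3.0 kcal/mol, the methoxymethyl member's to -0.5 kcal/mol; the difference comes to 2.5 kcal/mol, and the lower value belongs to the isopropyl member.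

Run the methoxymethyl member's reaction forwards and the isopropyl member's backwards, on paper: the energy of that exchange is the methoxymethyl member's reaction energy less the isopropyl member's.

On going from B3LYP-D3(BJ)/def2-SVP to ωB97M-V/def2-TZVP the reaction energy of the isopropyl member shifts by -7.0 kcal/mol, the one of the methoxymethyl member by -5.2 kcal/mol; that takes the difference from +0.7 kcal/mol to +2.5 kcal/mol: a change of 1.8 kcal/mol.

The count for this class covers 102 pairs built from 78 reactions: a pair's difference changes by a median of 0.4 kcal/mol, against 6.2 kcal/mol for a reaction energy alone, both as sizes; in eight pairs out of ten the change is 0.9 kcal/mol or less; a lower member is named at B3LYP-D3(BJ)/def2-SVP in 64 pairs; at ωB97M-V/def2-TZVP that member stays lower in 55, gives way in none, and the call is too close in 9; this pair is one of the pairs counted for the class.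

If a pair is a new one of this class, estimate the difference at ωB97M-V/def2-TZVP by the one at B3LYP-D3(BJ)/def2-SVP; eight times out of ten the two lie within 0.9 kcal/mol; the ranking is kept in 55 of 64 ranked pairs; a difference changes by 0.4 kcal/mol in the median, a reaction energy on its own shifts by 6.2 kcal/mol: at least twice as much; the counts compare one setting with the other and give no verdict on either level.

For this pair the rule is off by 1.8 kcal/mol, a miss outside the 0.9 kcal/mol that covers eight pairs in ten; at B3LYP-D3(BJ)/def2-SVP no lower member can be named, while at ωB97M-V/def2-TZVP the isopropyl member lies lower.

How often such an estimate holds was counted on some computed cases of the class; for further cases it may hold less often.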